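`c1ccc([C:7]([CH:1]=[C:9]=[O:8])=[O:3])cc1.C[C:6]#[CH:5]`

A phenyl group sits on C7 in `c1ccc([C:7]([CH:1]=[C:9]=[O:8])=[O:3])cc1`, and C7 also carries the carbonyl oxygen O3. Its neighbour C1 bears one hydrogen and is bonded to C9, the ketene carbon that carries O8. In `C[C:6]#[CH:5]` a methyl group sits on C6 and a hydrogen on C5, the two ends of the triple bond. The product side holds one molecule, `C[c:6]1[c:9](=[O:8])[cH:1][c:7](-c2ccccc2)[o:3][cH:5]1`.

The step drawn here, read from left to right, is a [4+2] cycloaddition of an alpha-oxoketene with an alkyne to a 4H-pyran-4-one.

Which atoms of the two molecules are joined? O3-C5 forms, and C9-C6 forms: these are the two new bonds on the product side. No atom leaves its partner, and no pair of bonded atoms comes apart.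

What becomes of the bonds within each partner? O3-C7 drops to a single bond, C7-C1 rises to a double bond, and C1-C9 drops to a single bond. C5-C6 drops from a triple to a double bond.

Which end of the triple bond goes where? The end with the hydrogen, C5, is the one bonded to O3, and the end with the methyl group, C6, is the one bonded to C9. The ring of the product has six atoms, one of them oxygen.

Only the level of the energy changes: the geometries are those of B3LYP-D3(BJ)/def2-SVP; electronic energies in the gas phase are used throughout; each reaction energy is taken between the separate, relaxed molecules of the two sides.

The reaction energy of this step is -62.6 kcal/mol at B3LYP-D3(BJ)/def2-SVP, -55.5 kcal/mol at ωB97M-V/def2-TZVP; that is a shift of +7.1 kcal/mol.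

Within the class, over 277 counted steps, the median shift is +6.0 kcal/mol and eight of ten fall between +4.5 kcal/mol and +7.2 kcal/mol; this step, one of those counted, lies inside that span.

For a further step of this class, add 6.0 kcal/mol to the value at B3LYP-D3(BJ)/def2-SVP, and the result estimates its reaction energy at ωB97M-V/def2-TZVP; the margin is 1.5 kcal/mol, as far as that span reaches from the median; the margin tells how well the one level can stand in for the other in this class, not how accurate either is.

For this step the rule yields -62.6 kcal/mol plus 6.0 kcal/mol, that is -56.6 kcal/mol, where ωB97M-V/def2-TZVP gives -55.5 kcal/mol, a gap of 1.1 kcal/mol, inside the margin.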